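`O=[S@:7](C1CCCC1)[O:2][CH2:5][C:4]#[CH:3]`

C3-S7 has to be made and C5-O2 has to be broken in the reaction `O=[S@:7](C1CCCC1)[O:2][CH2:5][C:4]#[CH:3]>>O=[S@@:7](C1CCCC1)([CH:3]=[C:4]=[CH2:5])=[O:2]`. The step drawn here, read from left to right, is a [2,3] rearrangement of a propargyl sulfinate to an allenyl sulfone. The reactant, `[CH:3]#[C:4][CH2:5][O:2][S@:7](=O)C1CCCC1`, is a sulfinate ester. Its sulfur, S7, carries three substituents as drawn: a terminal oxygen joined by a double bond, a cyclopentyl group and the ester oxygen O2. O2 links S7 to the methylene carbon C5, which bears two hydrogens and is attached to the alkyne carbon C4. From C4 a triple bond runs to the terminal carbon C3, which bears one hydrogen. At the saddle point the reacting atoms C3, C4, C5, O2 and S7 form a ring of five atoms. The product is `[CH2:5]=[C:4]=[CH:3][S:7](=O)(=[O:2])C1CCCC1`. In it the new bond C3-S7 joins the sulfur to the former terminal alkyne carbon, and C5-O2 is lost. O2-S7 rises to a double bond, which leaves S7 bearing two doubly bonded oxygens, the cyclopentyl group and C3. C4-C5 rises to a double bond and C3-C4 is drawn double, giving an allene with C4 at its centre, a methylene end at C5 and the sulfonyl group and one hydrogen on C3. Both barriers count from the reactant at its lowest located minimum, at B3LYP-D3(BJ)/def2-SVP, with geometries and harmonic frequencies of that level, as an ideal gas at 298.15 K and 1 atm; in this class one molecule passes through the saddle point. To reach a free energy of activation the electronic barrier is corrected for zero-point energy, for thermal enthalpy and, through minus the temperature times its change, for entropy. This step has an electronic barrier of 33.7 kcal/mol; in free energy it stands at 34.3 kcal/mol: a correction of +0.6 kcal/mol. +1.7 kcal/mol is the entropy term by itself: translation and nearly all rotation of the single molecule carry through to the saddle point unchanged. Among 30 steps of this class the correction runs from 0.0 kcal/mol to +2.3 kcal/mol in four cases of five, with +1.6 kcal/mol as its median; the step told here lies inside that range. An estimate for a further step of the class: its electronic barrier and 1.6 kcal/mol on top, give or take 1.6 kcal/mol; at least four counted steps in five bear that out. Here: 33.7 kcal/mol plus 1.6 kcal/mol makes 35.3 kcal/mol, against 34.3 kcal/mol computed: 1.0 kcal/mol apart, inside the margin. A basis as small as def2-SVP describes oxidised sulfur poorly. With the geometries unchanged, a better level, ωB97M-V/def2-TZVP, gives this step an electronic barrier of 27.3 kcal/mol.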